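You have two partners on the board, so start with what the drawing tells you: `[CH:9]#[N+:5][CH2-:3].CC(=O)O[CH:2]=[CH2:8]>>CC(=O)O[C@@H:2]1[CH2:3][N:5]=[CH:9][CH2:8]1`. In the alkene, C2 carries the oxygen of the ester group, and C8, its neighbour across the double bond, is a bare methylene end with two hydrogens. In the other partner, three atoms stand in a row. C3 is a methylene end with a formal negative charge, N5 in the middle has a formal positive charge, and C9 at the other end carries one hydrogen and is tied to N5 by a triple bond.

The step drawn here, read from left to right, is a 1,3-dipolar cycloaddition of a nitrile ylide to an alkene.

Now read the bonds. C9 joins C8, and C3 joins C2: those are the two bonds that form. The double bond C8-C2 drops to a single bond. N5 and C9 end up joined by a double bond in the drawn product, and the ester group stays on C2, untouched. The product, `CC(=O)O[C@H:2]1[CH2:8][CH:9]=[N:5][CH2:3]1`, holds a five-membered ring with one nitrogen in it, and the formal charges are gone. Count the atoms of that ring: two come from the alkene, three from the other partner. Walk round it and you meet C2, C3, N5, C9, C8, and then C2 again.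

The drawing ends there. For the path you need a calculation. The level is B3LYP-D3(BJ)/def2-SVP in the gas phase, the energies are given in electronic energy and a barrier is counted from the complex of the two partners, unless something else is named. Charges are IAO charges and bond orders are Wiberg bond orders in the IAO basis. Along the path the bonds change in one stage.

Keep your eye on the two pairs of atoms that are to be joined, C9 with C8 and C3 with C2. At 25% of the stretch of the path in which the bonds change, the electronic energy at B3LYP-D3(BJ)/def2-SVP in the gas phase is 10.3 kcal/mol above the complex of the two partners, with C9-C8 at 2.51 Å (bond order 0.16), C3-C2 at 2.58 Å (0.14).

Where does the transition state lie? The transition state lies at 36% of the stretch of the path in which the bonds change. And how high does it stand? The calculation gives a barrier of 11.6 kcal/mol at B3LYP-D3(BJ)/def2-SVP in the gas phase, in electronic energy, above the complex of the two partners, and beside it stands a barrier of 12.6 kcal/mol at ωB97M-V/def2-TZVP//B3LYP-D3(BJ)/def2-SVP in the gas phase, in electronic energy, above the complex of the two partners. How far have the bond changes come at that point? Judged by how far the bond changes have come at the transition state, 26% on average (under 40% early, over 60% late), the transition state is early; the per cent of the stretch says where it lies on the way, which is another measure.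

Go on along the path and look again at C9-C8 and C3-C2. At 98% of the stretch of the path in which the bonds change, the electronic energy at B3LYP-D3(BJ)/def2-SVP in the gas phase is 51.5 kcal/mol below the complex of the two partners, with C9-C8 at 1.65 Å (bond order 0.95), C3-C2 at 1.75 Å (0.91). From the point at 98% of that stretch the energy has 12.7 kcal/mol yet to fall to the minimum at the product end of the path. For the step as a whole, the calculation finds a reaction energy of -64.2 kcal/mol at B3LYP-D3(BJ)/def2-SVP in the gas phase, in electronic energy, between the minima at the two ends of the path. B3LYP-D3(BJ)/def2-SVP puts this step's reaction energy too high: on the same geometries ωB97M-V/def2-TZVP gives -72.8 kcal/mol.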